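`C[N+:7](=[CH2:4])[N-:6]C(=O)c1ccccc1.C[C:8]#[CH:5]>>C[N:7]1[CH2:4][C:8](C)=[CH:5][N:6]1C(=O)c1ccccc1`

`C[N+:7](=[CH2:4])[N-:6]C(=O)c1ccccc1.CO[C:8]#[CH:5]>>CO[C:8]1=[CH:5][N:6](C(=O)c2ccccc2)[N:7](C)[CH2:4]1`

Each of the two reactions drawn here, read from left to right, is a 1,3-dipolar cycloaddition of an azomethine imine to an alkyne.

The methyl member and the methoxy member share one azomethine imine, `C[N+:7](=[CH2:4])[N-:6]C(=O)c1ccccc1`. Its chain runs from the methylene carbon C4 through N7 to N6: C4 is double-bonded to N7, N7 carries a methyl group and the positive formal charge, and N6 carries the negative formal charge and a benzoyl group. The partner in each case is a terminal alkyne, with C8 triple-bonded to C5 and a hydrogen on C5. In both reactions two bonds form, C4-C8 and N6-C5, and they close a five-membered ring of C4, N7, N6, C5 and C8. Within that ring C4-N7 drops to a single bond, and C8-C5, a triple bond in the alkyne, stands as a double bond in the product. Each pair of atoms bonded in the reactants stays bonded in the product. The one group that is changed sits on C8, an atom of the new C4-C8 bond: a methyl group in the methyl member, whose alkyne is `[CH:5]#[C:8]C`, and a methoxy group, attached through its oxygen, in the methoxy member, whose alkyne is `[CH:5]#[C:8]OC`. The products, `C[C:8]1=[CH:5][N:6](C(=O)c2ccccc2)[N:7](C)[CH2:4]1` and `CO[C:8]1=[CH:5][N:6](C(=O)c2ccccc2)[N:7](C)[CH2:4]1`, carry no formal charges; N6 and N7 are bonded to each other in the ring and keep their benzoyl and methyl groups, and the changed group stands on the ring carbon C8.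

Gaps of 1.0 kcal/mol or less are left uncalled; both levels use one set of geometries, optimised at B3LYP-D3(BJ)/def2-SVP; all barriers here are electronic energies in the gas phase; both members' barriers are counted from the separated molecules. At B3LYP-D3(BJ)/def2-SVP, the methyl member has a barrier of 10.0 kcal/mol and the methoxy member one of 7.9 kcal/mol: the methoxy member has the lower barrier, by 2.1 kcal/mol. At B3LYP-D3(BJ)/def2-TZVP the calculation gives 13.0 kcal/mol for the methyl member and 10.9 kcal/mol for the methoxy member; the methoxy member's is the lower by 2.1 kcal/mol. The barriers move by +3.0 kcal/mol for the methyl member and by +3.0 kcal/mol for the methoxy member between B3LYP-D3(BJ)/def2-SVP and B3LYP-D3(BJ)/def2-TZVP: taken as the methoxy member's barrier less the methyl member's, the gap is -2.1 kcal/mol before the change and after, the same to the tenth. Across 150 counted pairs of 171 reactions in this class, a gap moves by 0.2 kcal/mol in the median where a barrier moves by 4.1 kcal/mol (sizes alone), and by 0.7 kcal/mol or less in eight pairs of ten; 104 of the pairs have a gap that is called at B3LYP-D3(BJ)/def2-SVP: at B3LYP-D3(BJ)/def2-TZVP the order is kept in 94 of these, turned round in 1 and too close to call in 9; this pair is one of those counted. Should a further pair of this class come up, the gap at B3LYP-D3(BJ)/def2-SVP stands for the gap at B3LYP-D3(BJ)/def2-TZVP, give or take 0.7 kcal/mol in eight cases of ten; a single barrier is another matter: its median move, 4.1 kcal/mol, is at least twice the gap's, 0.2 kcal/mol; none of these numbers says how accurate either level is. Worked on this pair: a move of 0.0 kcal/mol, within the allowance of 0.7 kcal/mol; and the order stands: the lower barrier is the methoxy member's at B3LYP-D3(BJ)/def2-SVP and at B3LYP-D3(BJ)/def2-TZVP.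

How often such an estimate holds was counted on some computed cases of the class; for further cases it may hold less often.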